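`Clc1ccccc1[N:4]1[C:3](c2ccccc2)=[CH:10][C:2](=[O:7])[C:8]1=[O:1]`

The question is how high the barrier of the step below is, and how that number depends on the kind of energy and the level of theory.

The reactant holds a five-membered ring. In it N4 carries a phenyl ring with chlorine next to the point of attachment, and C3 carries a plain phenyl group. C3 is doubly bonded to C10, which bears the one ring hydrogen. C2 and C8 are adjacent carbonyl carbons: C2 bears O7, C8 bears O1, and C8 is also bonded to N4. The reaction as drawn is `Clc1ccccc1[N:4]1[C:3](c2ccccc2)=[CH:10][C:2](=[O:7])[C:8]1=[O:1]>>Clc1ccccc1/[N:4]=[C:3](\c1ccccc1)[CH:10]=[C:2]=[O:7].[C-:8]#[O+:1]`. As drawn, from left to right, this step is a loss of carbon monoxide from a pyrrole-2,3-dione to an imidoylketene. N4-C8 and C8-C2 break. N4-C3 rises to a double bond, C10-C3 drops to a single bond and C2-C10 rises to a double bond.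

The forecaster pictured both ring bonds breaking in one event. The forecaster reasoned that the bond between the two carbonyl carbons would be weak and that the lone pair on N4 could go into the new double bond to C3. The forecaster thought the triple bond of carbon monoxide would form only late on the path. The aryl and phenyl groups could compensate only in part. The forecaster concluded that breaking two bonds at once would still cost activation. On the electronic surface the loss should cost energy, and the forecaster reasoned that the ketene and imine would be less stabilized than the two carbonyls they replace. The forecaster thought the very strong bond in carbon monoxide would keep that cost in check.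

What follows is electronic energy at ωB97M-V/def2-TZVP on geometries from B3LYP-D3(BJ)/def2-SVP in the gas phase wherever nothing else is named, with each barrier counted from the minimum at the reactant end of the path. The calculation finds a barrier of 39.3 kcal/mol in electronic energy above the minimum at the reactant end of the path at ωB97M-V/def2-TZVP//B3LYP-D3(BJ)/def2-SVP in the gas phase. The blind forecast of 36.0 kcal/mol for the barrier in electronic energy above the minimum at the reactant end of the path at ωB97M-V/def2-TZVP//B3LYP-D3(BJ)/def2-SVP in the gas phase was 3.3 kcal/mol too low.

Zero-point energy brings a barrier of 36.1 kcal/mol in electronic energy with zero-point energy above the minimum at the reactant end of the path at ωB97M-V/def2-TZVP//B3LYP-D3(BJ)/def2-SVP in the gas phase. Beside it, going from electronic energy to electronic energy with zero-point energy at B3LYP-D3(BJ)/def2-SVP in the gas phase lowers the barrier, counted from the minimum at the reactant end of the path, by 3.2 kcal/mol. Enthalpy comes next, with a barrier of 36.8 kcal/mol in enthalpy above the minimum at the reactant end of the path at ωB97M-V/def2-TZVP//B3LYP-D3(BJ)/def2-SVP in the gas phase. Beside that, going from electronic energy to enthalpy at B3LYP-D3(BJ)/def2-SVP in the gas phase lowers the barrier, counted from the minimum at the reactant end of the path, by 2.5 kcal/mol.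

The free energy of activation is the free energy of the saddle point minus that of the reactant minimum, at a stated temperature and standard state. The harmonic treatment gives a barrier of 34.6 kcal/mol in free energy (harmonic, 1 atm) above the minimum at the reactant end of the path at ωB97M-V/def2-TZVP//B3LYP-D3(BJ)/def2-SVP in the gas phase. Going from electronic energy to free energy (harmonic, 1 atm) at B3LYP-D3(BJ)/def2-SVP in the gas phase lowers the barrier, counted from the minimum at the reactant end of the path, by 4.7 kcal/mol. The other treatment of the low modes gives a barrier of 35.1 kcal/mol in free energy (low modes after Grimme, 1 atm) above the minimum at the reactant end of the path at ωB97M-V/def2-TZVP//B3LYP-D3(BJ)/def2-SVP in the gas phase. Going from electronic energy to free energy (low modes after Grimme, 1 atm) at B3LYP-D3(BJ)/def2-SVP in the gas phase lowers the barrier, counted from the minimum at the reactant end of the path, by 4.2 kcal/mol. The standard state comes last, with a barrier of 34.6 kcal/mol in free energy (harmonic, 1 M) above the minimum at the reactant end of the path at ωB97M-V/def2-TZVP//B3LYP-D3(BJ)/def2-SVP in the gas phase and a barrier of 35.1 kcal/mol in free energy (low modes after Grimme, 1 M) above the minimum at the reactant end of the path at ωB97M-V/def2-TZVP//B3LYP-D3(BJ)/def2-SVP in the gas phase.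

Next comes the level of theory. With the saddle point and the minima on both sides kept as optimised at B3LYP-D3(BJ)/def2-SVP, the barrier in electronic energy above the minimum at the reactant end of the path in the gas phase comes to 40.4 kcal/mol at B3LYP-D3(BJ)/def2-SVP, 38.3 kcal/mol at B3LYP-D3(BJ)/6-31G(d), 35.9 kcal/mol at B3LYP-D3(BJ)/def2-TZVP, 40.9 kcal/mol at M06-2X/6-31G(d) and 39.3 kcal/mol at ωB97M-V/def2-TZVP. Step by step, going from B3LYP-D3(BJ)/def2-SVP to B3LYP-D3(BJ)/6-31G(d)//B3LYP-D3(BJ)/def2-SVP, in electronic energy in the gas phase, lowers the barrier, counted from the minimum at the reactant end of the path, by 2.1 kcal/mol. Likewise, going from B3LYP-D3(BJ)/def2-SVP to B3LYP-D3(BJ)/def2-TZVP//B3LYP-D3(BJ)/def2-SVP, in electronic energy in the gas phase, lowers the barrier, counted from the minimum at the reactant end of the path, by 4.5 kcal/mol. For the remaining functional, going from B3LYP-D3(BJ)/def2-SVP to M06-2X/6-31G(d)//B3LYP-D3(BJ)/def2-SVP, in electronic energy in the gas phase, moves the barrier, counted from the minimum at the reactant end of the path, by 0.5 kcal/mol, which counts as about the same.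

The step ends at a 24.1 kcal/mol reaction energy in electronic energy between the minima at the two ends of the path at ωB97M-V/def2-TZVP//B3LYP-D3(BJ)/def2-SVP in the gas phase. The blind forecast of 8.0 kcal/mol for the reaction energy in electronic energy between the minima at the two ends of the path at ωB97M-V/def2-TZVP//B3LYP-D3(BJ)/def2-SVP in the gas phase was 16.1 kcal/mol too low. Its counterpart is a 31.9 kcal/mol reaction energy in electronic energy between the minima at the two ends of the path at B3LYP-D3(BJ)/def2-SVP in the gas phase.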